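At the reactant end of the path I have two partners and every bond as drawn on the left of the scheme: `C1C[C:2](=[O+:5][O-:1])C1.[NH3:4]>>C1C[C:2]([O:5][OH:1])([NH2:4])C1`. I read it the way I read any scheme on the board, atom by atom. The left-hand partner is built on a four-membered carbon ring. One ring carbon, C2, has a double bond to O5, and O5 is bonded to O1. O5 carries the formal plus charge and O1 the formal minus charge. The other partner is ammonia, with N4 as its nitrogen and H4 as the hydrogen that moves.

Now the right of the arrow. The ring is still there, and C2 now holds N4 and O5 by single bonds. O1 has picked up H4, and N4 keeps its other two hydrogens. So two bonds have to form and one has to break: C2-N4 forms, O1-H4 forms, N4-H4 breaks. C2-O5 drops to a single bond. The step drawn here, read from left to right, is an addition of an N-H bond across a carbonyl oxide.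

Two conventions come next, for the energies and for the bonds. For everything below, the setting, unless another is named: electronic energy, B3LYP-D3(BJ)/def2-SVP, the gas phase, with a barrier measured from the complex of the two partners. In the same way, by bond order is meant the Wiberg bond order in the IAO basis, by charge the IAO charge.

Where on the path does the transition state lie? 30% of the stretch of the path in which the bonds change lies before the transition state. The atoms to watch at this point are C2, N4, O1 and H4. Once 30% of the stretch of the path in which the bonds change lies behind, the electronic energy at B3LYP-D3(BJ)/def2-SVP in the gas phase has come to 3.9 kcal/mol above the complex of the two partners; C2-N4 measures 2.08 Å (bond order 0.33), O1-H4 measures 1.81 Å (0.12), N4-H4 measures 1.05 Å (0.80).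

How high is the climb to that transition state? The calculation arrives at a barrier that comes to 3.9 kcal/mol in electronic energy above the complex of the two partners at B3LYP-D3(BJ)/def2-SVP in the gas phase. Beside it stands a barrier that comes to 5.2 kcal/mol in electronic energy above the complex of the two partners at ωB97M-V/def2-TZVP//B3LYP-D3(BJ)/def2-SVP in the gas phase.

How much of the bond change has been made by then? The three forming and breaking bonds have made 17% of their change in bond order at the transition state, on average: by that measure (under 40% early, over 60% late) it is early; where it lies on the way, in per cent of the stretch, is another measure.

How do the three bonds stand against each other at that point? At the transition state, C2-N4 is further along than O1-H4, and at the transition state, C2-N4 is further along than N4-H4.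

Do O1-H4 and N4-H4 change together or one after the other? Along the path O1-H4 and N4-H4 change together.

And where along the stretch does each bond reach half of its change? C2-N4 reaches half of its change at 48% of the stretch of the path in which the bonds change. O1-H4 reaches half of its change at 67% of that stretch. N4-H4 reaches half of its change at 67% of that stretch.

On the other side of the top, N4 and H4 are the atoms to watch. Once 98% of the stretch of the path in which the bonds change lies behind, the electronic energy at B3LYP-D3(BJ)/def2-SVP in the gas phase has come to 34.0 kcal/mol below the complex of the two partners; C2-N4 measures 1.47 Å (bond order 1.00), O1-H4 measures 0.99 Å (0.75), N4-H4 measures 1.78 Å (0.12). At 98% of that stretch the path is not yet at its end: the energy there lies 3.0 kcal/mol above the minimum at the product end of the path. The calculation finds a reaction energy of -37.0 kcal/mol in electronic energy between the minima at the two ends of the path at B3LYP-D3(BJ)/def2-SVP in the gas phase.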